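The two chain carbons of `C[C:1](=[O:2])[O:6][CH2:4][CH2:8]O[Si](C)(C)C` carry different groups. C8 bears a trimethylsilyloxy group and two hydrogens, one of them H8, and is joined to C4. C4 bears two hydrogens and the ester oxygen O6. O6 leads to the acetyl carbon C1, which carries a methyl group and the carbonyl oxygen O2. The molecule is thus the acetate ester of ethylene glycol with its other oxygen silylated. The reaction as drawn is `C[Si](C)(C)O[CH2:8][CH2:4][O:6][C:1](C)=[O:2]>>C[C:1]([OH:2])=[O:6].C[Si](C)(C)O[CH:8]=[CH2:4]`. As drawn, from left to right, this step is an ester pyrolysis (syn elimination of an acid from a carboxylic or carbonic ester).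

One molecule goes in and two come out: acetic acid `C[C:1](=[O:6])[OH:2]` and the silyl enol ether `[CH2:4]=[CH:8]O[Si](C)(C)C`. The hydrogen that changes partners is H8, and it starts on C8, the carbon with the silyloxy group, two atoms along the chain from the ester oxygen O6. The atom that receives it is the carbonyl oxygen O2. C8-H8 breaks and H8-O2 forms. C4-O6 breaks, and this cuts the acetyl unit from the chain. C8-C4 rises to a double bond. O6-C1 rises to a double bond, and C1-O2 drops to a single bond. The acetyl unit keeps both its oxygens, with their roles exchanged: O2 now bears the former H8, and O6 is the carbonyl oxygen. The silyloxy group stays on C8, now a vinyl carbon, and the methyl group stays on C1. At the saddle point the reacting atoms form a ring of six atoms: C8, C4, O6, C1, O2 and H8.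

Counted from the reactant at its lowest located minimum: electronic energies, gas phase, geometries from B3LYP-D3(BJ)/def2-SVP throughout. At B3LYP-D3(BJ)/def2-SVP this step's barrier is 50.4 kcal/mol, at B3LYP-D3(BJ)/def2-TZVP 50.1 kcal/mol: a move by -0.3 kcal/mol. That move has a median of -1.1 kcal/mol in its class (151 steps computed alike) and runs from -1.7 kcal/mol to 0.0 kcal/mol in eight of ten: this step lies inside that span. The barrier at B3LYP-D3(BJ)/def2-SVP with the class's median added came within 1.1 kcal/mol of the barrier at B3LYP-D3(BJ)/def2-TZVP in eight of ten or more of these steps: allow for as much on a next step of the class. For this step the sum is 49.3 kcal/mol and the barrier at B3LYP-D3(BJ)/def2-TZVP 50.1 kcal/mol: 0.8 kcal/mol apart, within the allowance; without the median added the miss is 0.3 kcal/mol; this step is one of the 151 steps counted.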